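`Fc1ccccc1[NH2+:1][BH3-:6].C1CC1[N:4]=[CH2:5]`

Study notes, amine borane meets imine. Start with who sits where. N1 carries a phenyl ring, and the ring carbon next to the one bonded to N1 bears a fluorine. N1 also holds H1 and is bonded to B6. As drawn, N1 has the formal plus charge and B6 the formal minus charge. B6 carries H6 and two other hydrogens. In the second molecule, N4 bears a cyclopropyl group and is double-bonded to C5, a methylene end. N4 has no hydrogen as drawn, and C5 has two.

The reaction as drawn: `Fc1ccccc1[NH2+:1][BH3-:6].C1CC1[N:4]=[CH2:5]>>Fc1ccccc1[NH:1][BH2:6].C1CC1[NH:4][CH3:5]`.

The step drawn here, read from left to right, is a transfer of two hydrogens from an amine borane to an imine.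

Reading the labels across the arrow, H1 moves from N1 to N4 and H6 moves from B6 to C5. Two bonds form, H1-N4 and H6-C5, and two break, H1-N1 and B6-H6. C5-N4 drops to a single bond. On the right, N4 holds the former H1 and the cyclopropyl group, and C5 has become a methyl carbon carrying the former H6. N1 keeps its ring, B6 keeps its other two hydrogens, and the formal charges on N1 and B6 are gone from the drawing. Four bonds, two hydrogens, and three open matters: the place of the transition state, its height, and the sequence of the bonds.

Conventions, for later me: by bond order is meant the Wiberg bond order in the IAO basis, by charge the IAO charge. Here the level is B3LYP-D3(BJ)/def2-SVP in the gas phase, energies are told in electronic energy and a barrier is measured from the complex of the two partners, save where something else is named.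

The path has a single stage. Where on that path does the transition state lie? 30% of the stretch of the path in which the bonds change lies before the transition state. How high does it stand? The climb comes out as a 17.1 kcal/mol barrier at B3LYP-D3(BJ)/def2-SVP in the gas phase, in electronic energy, above the complex of the two partners. Beside it stands a 21.5 kcal/mol barrier at ωB97M-V/def2-TZVP//B3LYP-D3(BJ)/def2-SVP in the gas phase, in electronic energy, above the complex of the two partners.

How far have the four bonds moved at that point? At the transition state the four forming and breaking bonds stand, on average, at 35% of their change in bond order; under 40% counts as early and over 60% as late, so it is early; the per cent of the stretch measures something else, the place on the way. Which of the two new bonds, H1-N4 or H6-C5, has come further there? At the transition state, H1-N4 is further along than H6-C5. And of the two breaking ones, H1-N1 or B6-H6? At the transition state, B6-H6 is less advanced than H1-N1.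

Do the bonds change together or one after the other? Along the path H1-N1 changes before B6-H6, and along the path H6-C5 lags behind H1-N4. Per bond, H1-N1 is half changed at 30% of the stretch of the path in which the bonds change, and B6-H6 is half changed at 50% of that stretch.

Now the bonds around H6, B6-H6 and H6-C5, with those of H1 alongside. Once 51% of the stretch of the path in which the bonds change lies behind, the electronic energy at B3LYP-D3(BJ)/def2-SVP in the gas phase has come to 9.5 kcal/mol above the complex of the two partners; H1-N4 measures 1.05 Å (bond order 0.76), H6-C5 measures 1.52 Å (0.46), H1-N1 measures 1.67 Å (0.13), B6-H6 measures 1.47 Å (0.47).

Then the same four labels once again, H1-N4, H6-C5, H1-N1 and B6-H6. Once 99% of that stretch lies behind, the energy has come to -15.9 kcal/mol; H1-N4 measures 1.01 Å (bond order 0.88), H6-C5 measures 1.12 Å (0.88), H1-N1 measures 2.00 Å (0.03), B6-H6 measures 1.98 Å (0.07).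

At 99% of that stretch the path is not yet at its end: the energy there lies 10.6 kcal/mol above the minimum at the product end of the path. The calculation gives a reaction energy of -26.5 kcal/mol at B3LYP-D3(BJ)/def2-SVP in the gas phase, in electronic energy, between the minima at the two ends of the path.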